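Student: Which bonds change in `C[C:4]#[N+:5][CH2-:7].C[C:3]#[C:1]Br>>C[C:4]1=[N:5][CH2:7][C:1](Br)=[C:3]1C`, and how high is the barrier of this step?

Tutor: Two bonds have to be made, C4-C3 and C7-C1, and none has to be broken outright. The step drawn here, read from left to right, is a 1,3-dipolar cycloaddition of a nitrile ylide to an alkyne.

Take the ylide, `C[C:4]#[N+:5][CH2-:7]`, atom by atom. C4 carries a methyl group and is joined to N5 by a triple bond. N5 bears the formal positive charge and has C7 as its other neighbour. C7 is a methylene carbon with two hydrogens, and it bears the formal negative charge. The molecule as a whole is neutral, with its two formal charges on neighbouring atoms. C4, N5 and C7 make a chain of three atoms, and C4 and C7 are its two ends.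

The alkyne, `C[C:3]#[C:1]Br`, is a short chain as well. C3 carries a methyl group, C1 carries the bromine, and a triple bond joins C3 to C1. Neither of these two carbons bears a hydrogen.

The labels pair the atoms: C4 meets the methyl-bearing C3, and C7 meets the bromine-bearing C1. Each end of the ylide chain thus gains a bond to one alkyne carbon. C7-N5 is drawn as a single bond on both sides of the arrow.

The product, `C[C:4]1=[N:5][CH2:7][C:1](Br)=[C:3]1C`, is new in its ring of five atoms, closed by C4-C3 and C7-C1. The ring holds two double bonds, C3-C1 and the one from C4 to N5, and the formal charges are gone.

Barriers from the separated molecules, in electronic energy, in the gas phase, on geometries optimised at B3LYP-D3(BJ)/def2-SVP. From B3LYP-D3(BJ)/def2-SVP to B3LYP-D3(BJ)/def2-TZVP this step's barrier goes from 6.5 kcal/mol to 7.7 kcal/mol: by +1.2 kcal/mol. For that change the class's median is +1.6 kcal/mol over 50 steps computed alike; eight of ten lie between +1.3 kcal/mol and +2.2 kcal/mol; this step lies under the lower end of that span. A next step of this class computed alike: its barrier at B3LYP-D3(BJ)/def2-SVP plus the class's median, give or take 0.6 kcal/mol, is what to expect at B3LYP-D3(BJ)/def2-TZVP: it held in eight of ten or more of these steps. On this step itself 6.5 kcal/mol with the median added gives 8.1 kcal/mol, 0.4 kcal/mol from the 7.7 kcal/mol at B3LYP-D3(BJ)/def2-TZVP: within that allowance; that allowance is the span's longer side: a step can lie beyond the nearer end of the span and within the allowance; taken as it is, the barrier at B3LYP-D3(BJ)/def2-SVP misses that at B3LYP-D3(BJ)/def2-TZVP by 1.2 kcal/mol; this step is one of the 50 steps counted.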